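`CN(C)[c:5]1nc[cH:9][n:8][n:1]1.c1cncc([C:3]#[CH:4])c1`

Notes on this step, straight from the drawing. The dimethylamino group sits on C5 of the triazine `CN(C)[c:5]1nc[cH:9][n:8][n:1]1`, and C5 stands between N1 and the unlabelled ring nitrogen. C9 carries a hydrogen and has N8 as its ring neighbour. The alkyne `c1cncc([C:3]#[CH:4])c1` has a pyridine ring on C3 and a hydrogen on C4. The whole reaction as drawn is `CN(C)[c:5]1nc[cH:9][n:8][n:1]1.c1cncc([C:3]#[CH:4])c1>>CN(C)[c:5]1nc[cH:9][cH:4][c:3]1-c1cccnc1.[N:8]#[N:1]`.

As drawn, from left to right, this step is a Diels-Alder reaction of a triazine or pyridazine with an alkyne in which dinitrogen leaves in the same kinetic step. From the saddle point the path followed at this level leads down to the aromatic ring and dinitrogen and passes the bicyclic adduct's geometry without stopping at a minimum.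

Left side, molecule by molecule. The triazine ring has six members, three of them nitrogen, and two of those nitrogens are neighbours. The other molecule is a terminal alkyne on a pyridine, attached at a ring carbon with one carbon between it and the pyridine nitrogen. The right side also has two molecules: the substituted pyridine `CN(C)[c:5]1nc[cH:9][cH:4][c:3]1-c1cccnc1` and dinitrogen `[N:8]#[N:1]`.

New on the product side are C5-C3 and C9-C4. Gone are C5-N1 and N8-C9. N1 and N8 have left the ring as a pair, and N1-N8 is the triple bond of dinitrogen. C3-C4, the triple bond of the alkyne, is a ring bond of the product pyridine. The one nitrogen in that ring is the unlabelled nitrogen of the triazine. C5-C3 puts the dimethylamino group and the pyridine substituent on adjacent ring carbons. C9-C4 joins two ring carbons that each bear a hydrogen.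

Both levels are run on one set of geometries, from B3LYP-D3(BJ)/def2-SVP; reaction energies are differences between the separate, relaxed molecules of the two sides; all energies are electronic energies in the gas phase. This step's reaction energy reads -88.3 kcal/mol at B3LYP-D3(BJ)/def2-SVP and -92.8 kcal/mol at ωB97M-V/def2-TZVP; that is a shift of -4.5 kcal/mol. Within the class, over 296 counted steps, the median shift is -1.8 kcal/mol and eight of ten fall between -2.9 kcal/mol and -1.0 kcal/mol; not among those counted, this step lies under that span. Given a further step of the class, its reaction energy at B3LYP-D3(BJ)/def2-SVP less 1.8 kcal/mol stands for the one at ωB97M-V/def2-TZVP, give or take 1.1 kcal/mol, as far as that span reaches from the median; it is the shift's spread that the margin measures: how near either level comes to the true value is another matter; in this class the margin exceeds half of the median shift (1.1 kcal/mol against 1.8 kcal/mol): eight of ten counted steps shift the same way, by anything from -2.9 kcal/mol to -1.0 kcal/mol, so the rule gives the direction rather than the size. This step by the rule: -88.3 kcal/mol less 1.8 kcal/mol comes to -90.1 kcal/mol; the calculation at ωB97M-V/def2-TZVP has -92.8 kcal/mol, 2.7 kcal/mol away, outside the margin; if the 1.8 kcal/mol is left out, the gap comes to 4.5 kcal/mol.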